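Look at the groups on and next to the reacting atoms in this reaction: `[N-:1]=[N+:5]=[O:8].COC[C:3](C(=O)OC)=[CH2:7]>>COC[C@:3]1(C(=O)OC)[N:1]=[N:5][O:8][CH2:7]1`. As drawn, from left to right, this step is a 1,3-dipolar cycloaddition of nitrous oxide to an alkene.

What does the alkene carry? Its double bond runs between C3 and C7. C7 is a methylene end with two hydrogens and no substituent. C3 carries two groups: a methyl ester, joined through its carbonyl carbon, and a methoxymethyl group, joined through its methylene carbon. You will see that the carbonyl carbon stands directly on C3, while the ether oxygen stands one atom further out.

And the nitrous oxide? It is a chain of three atoms, N1, N5 and O8, with no substituent anywhere. As drawn, N1 at one end bears the formal negative charge, N5 in the middle bears the formal positive charge, and O8 is the other end.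

Which bonds change? Two bonds form: O8-C7 joins the oxygen end to the methylene end, and N1-C3 joins the nitrogen end to the alkene carbon that carries the ester and methoxymethyl groups. O8-N5 drops to a single bond. C7-C3 drops to a single bond as well.

What is new in the product, `COC[C@@:3]1(C(=O)OC)[CH2:7][O:8][N:5]=[N:1]1`? It has a five-membered ring holding three heteroatoms, and the formal charges are gone. C3 now bears N1, C7, the ester group and the methoxymethyl group, and it is drawn as a stereocentre. C7 bears O8 and keeps its two hydrogens.

Gas phase, electronic energies, barriers from the separated molecules; the geometries come from B3LYP-D3(BJ)/def2-SVP. From B3LYP/def2-SVP to B3LYP-D3(BJ)/def2-SVP this step's barrier goes from 31.0 kcal/mol to 24.2 kcal/mol: by -6.8 kcal/mol. Eight of ten of the 75 steps of its class computed alike show a move between -6.5 kcal/mol and -4.7 kcal/mol, with a median of -5.7 kcal/mol: this step lies under the lower end of that span. In eight of ten or more of these steps the class's median, added to the barrier at B3LYP/def2-SVP, gave the barrier at B3LYP-D3(BJ)/def2-SVP to within 1.0 kcal/mol: on a next step of the class computed alike allow for that much. Held against this step: the sum, 25.3 kcal/mol, lies 1.1 kcal/mol from the barrier at B3LYP-D3(BJ)/def2-SVP, 24.2 kcal/mol: outside the allowance.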